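What the forecaster had: the structures, the bonds that change, the level, the medium and what was asked. What it lacked: every number of the calculation. So it had to work from the drawing alone, and these notes start there too. The step as drawn: `[CH:8]#[N+:2][NH-:1].Fc1cc(F)cc(C[C:7]#[CH:4])c1>>Fc1cc(F)cc(C[c:7]2[nH:1][n:2][cH:8][cH:4]2)c1`. The step drawn here, read from left to right, is a 1,3-dipolar cycloaddition of a nitrile imine to an alkyne. Partner A is `[CH:8]#[N+:2][NH-:1]`, which bears N1, N2 and C8, and partner B is `[CH:4]#[C:7]Cc1cc(F)cc(F)c1`, which bears C4 and C7.

Reading the drawing for myself: in partner A, C8 carries one hydrogen and a triple bond to N2, N2 bears the formal positive charge, and N1 bears the formal negative charge and one hydrogen. In partner B, C4 is the terminal alkyne carbon with its hydrogen, and C7 is the internal alkyne carbon, joined to a methylene group that links it to a phenyl ring with two fluorines, both meta to that methylene. Two bonds form, C8-C4 and N1-C7. They close a ring of five atoms, running C7, N1, N2, C8, C4 and back to C7. In the drawn product N1 keeps its hydrogen, C8 and C4 keep theirs, and the methylene group stays on C7.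

Now the forecaster's route, kept short. The forecaster reasoned that the dipole was small and unhindered. It reasoned that both partners would need only limited distortion. It expected a range-separated functional to give a somewhat higher barrier than common hybrids would. The forecaster expected a very exothermic step. An early transition state should go with that, and both forming bonds should still be long. The forecaster pictured the benzyl group near the forming N1-C7 bond as a drag on that bond. C8-C4 should therefore stand shorter than N1-C7 at the saddle point.

Now the calculation, beginning with the shape of the path. The path has a single stage.

How long are the two forming bonds at the saddle point? The optimised structure has a C8-C4 distance of 2.30 Å at the transition state. The forecast of 2.20 Å for C8-C4 came out 0.10 Å too short, which counts as a hit. On the nitrogen side of the ring sits an N1-C7 distance of 2.45 Å. The forecast of 2.55 Å for N1-C7 came out 0.10 Å too long, which counts as a hit. For scale, the closed ring has a C8-C4 distance of 1.42 Å at the product end of the path and an N1-C7 distance of 1.36 Å.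

How far have the bonds come in electronic terms? One convention is needed here: the charges are IAO charges and the bond orders are of Wiberg's kind, in the IAO basis, at B3LYP-D3(BJ)/def2-SVP. The two forming bonds stand with C8-C4 with a bond order of 0.25 at the transition state and N1-C7 with a bond order of 0.18. Inside the partners sit N2-N1 with a bond order of 1.50, C8-N2 with a bond order of 2.13 and C4-C7 with a bond order of 2.63. Counted as progress, C8-C4 stands at 18% of its change in bond order, and N1-C7 stands at 14% of its change in bond order. On average the two forming bonds stand at 16% of their change in bond order. On the look of the transition state, the blind forecast that the transition state would be early holds: this is an early transition state.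

What crosses between the partners at that point? Partner A has given up 0.03 e of charge at the transition state, and partner B has taken up 0.03 e of charge at the transition state. Turning to the frontier orbitals, the gap from the HOMO of partner B to the LUMO of partner A at B3LYP-D3(BJ)/def2-SVP, 6.3 eV, is larger than the gap from the HOMO of partner A to the LUMO of partner B at B3LYP-D3(BJ)/def2-SVP, 5.8 eV.

Energies can enter now, under one convention: unless something else is named, barriers are counted from the separated molecules and given in electronic energy, in the gas phase, at ωB97M-V/def2-TZVP//B3LYP-D3(BJ)/def2-SVP. The whole step, from the two starting molecules to the ring, comes with a -111.8 kcal/mol reaction energy at ωB97M-V/def2-TZVP//B3LYP-D3(BJ)/def2-SVP in the gas phase, in electronic energy, between the separate, relaxed molecules of the two sides.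

How much of the climb goes into bending the partners? The electronic distortion energy of partner B at B3LYP-D3(BJ)/def2-SVP in the gas phase, 5.6 kcal/mol, is smaller than that of partner A, 10.6 kcal/mol. With the interaction term in place, the 10.6 kcal/mol of electronic energy to distort partner A, the 5.6 kcal/mol of electronic energy to distort partner B and the electronic interaction energy of -11.9 kcal/mol between them add up to the barrier of 4.3 kcal/mol in electronic energy above the separated molecules at B3LYP-D3(BJ)/def2-SVP in the gas phase.

What does a continuum medium do to the barrier? The barrier, counted from the separated molecules, rises by 2.1 kcal/mol on the way from the gas phase into the SMD (solvation model based on density) continuum model of acetonitrile, at B3LYP-D3(BJ)/def2-SVP, in electronic energy. Alongside it stands a second case: the barrier, counted from the separated molecules, moves by 0.8 kcal/mol on the way from the gas phase into the SMD (solvation model based on density) continuum model of toluene, at B3LYP-D3(BJ)/def2-SVP, in electronic energy: the two values count as about the same.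

The remaining question is how high the barrier stands across the methods. Keeping the structures of the saddle point and of the minima on both sides as B3LYP-D3(BJ)/def2-SVP gave them, the barrier in electronic energy above the separated molecules in the gas phase is 4.3 kcal/mol at B3LYP-D3(BJ)/def2-SVP, 9.0 kcal/mol at B3LYP/6-31G(d), 3.0 kcal/mol at B3LYP-D3(BJ)/6-31G(d), 9.5 kcal/mol at ωB97X-D/def2-TZVP and 7.6 kcal/mol at ωB97M-V/def2-TZVP. The blind forecast of 12.0 kcal/mol for the barrier in electronic energy above the separated molecules at ωB97M-V/def2-TZVP//B3LYP-D3(BJ)/def2-SVP in the gas phase came out 4.4 kcal/mol too high.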